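How high is the barrier for this palladium cation to hand a hydrogen from carbon to the metal? The drawing sets out the step: `[Pd+:1]<-1(<-[P:3](C)(c2c([P:5]1(C)C)cccc2)C)[C@@H:2]([CH2:4]c1cc(cc(c1OC)-c1ccc[nH]1)Cl)C(OC)=O>>[PdH+:1]<-1<-2(<-[P:3](C)(C)c3c([P:5]1(C)C)cccc3)<-[CH:2](C(=O)OC)=[CH:4]2c1c(c(cc(c1)Cl)-c1[nH]ccc1)OC`. Arrows in the drawing mark ligand atoms that lend electrons to the metal, and arrows from neighbouring carbons stand together for one side-on hold. What happens here is the loss of a beta hydrogen from a cationic palladium alkyl to the metal. In the drawing Pd1-H4 forms while C4-H4 breaks; C4 joins Pd1 as part of the bound alkene. Coordinates and energies come from OrbMol v2, which is a neural network potential. In the starting complex Pd1 carries bis(dimethylphosphino)benzene. The alkyl chain on the metal runs through C2, which bears a methyl ester, to C4, which bears a benzene ring with methoxy, pyrrolyl and chloro groups. At the start H4 and C4 are held by Pd1 in an agostic contact, which the drawing omits. The whole is a cation with one charge, treated without a counterion. On Pd1, C2 lies opposite P5 at the start and the former H4 opposite P3 at the end, and no rearranged form was examined.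

The forecaster saw the drawing, the kind of step and a note on the starting form, and no number. The forecaster reasoned that the agostic start had already stretched and weakened C4-H4, which left mainly a slide of H4 onto Pd1 while C2 and C4 turned toward side-on contact, and so it looked for a small barrier helped by the pull of the charged, electron-poor metal. It judged that the rigid chelate and its methyl groups added little crowding, yet it counted an energy cost in placing the hydride opposite P3, a strong donor. It weighed the ester on C2, which made the alkene a poorer donor to the cation, against some back-donation from the electron-rich phosphines. It took the aryl group on C4 to gain relief at the flatter carbon and conjugation to help the forming double bond, though that group also hindered close approach of the alkene. On balance it placed the product somewhat uphill with the saddle only a little above it, a late saddle point, with Pd1-H4 almost a full bond, slightly longer than its final length, and C4-H4 stretched halfway or more toward breaking.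

The calculation begins with the bonds that change. In the starting form C4-H4 is 1.18 Å, at the top of the barrier 1.74 Å. For C4-H4 in the transition state the forecast was 1.50 Å, 0.24 Å too short. At the top of the barrier Pd1-H4 is 1.59 Å, in the final form 1.57 Å. The forecast of 1.62 Å for Pd1-H4 in the transition structure was 0.03 Å too long. In the starting form Pd1-C4 is 2.35 Å, at the top of the barrier 2.29 Å. Pd1-C2 passes from 2.05 Å through 2.16 Å at the top of the barrier to 2.28 Å. C2-C4 goes from 1.50 Å through 1.41 Å at the top of the barrier to 1.37 Å. The phosphorus contacts follow. Pd1-P5 is 2.27 Å at the top of the barrier, against 2.33 Å in the starting form and 2.23 Å in the final form. In the starting form Pd1-P3 is 2.24 Å, at the top of the barrier 2.31 Å, in the final form 2.34 Å. The angle P5-Pd1-H4 runs from 90° at the top of the barrier to 77° in the final form. At the end the two groups on the bound alkene stand on opposite sides of the double bond.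

The energies come last. OrbMol v2 was fitted to ωB97M-V/def2-TZVPD, and a small network trained at this level on like steps corrected its electronic energies. Electronic energies include no zero-point energy, while a hydrogen moves in this step. Energies are gas-phase electronic energy, counted from the first minimum. The computation gives a 6.4 kcal/mol barrier for this step. A single starting conformer lies behind the barrier. The step ends 4.7 kcal/mol above its start. On the barrier the forecaster gave 5.5 kcal/mol, which is 0.9 kcal/mol too low. On the end minus the start the forecaster gave 3.5 kcal/mol, which is 1.2 kcal/mol too low. In one direction, forward or back, the barrier lies near the method's error.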